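In `CC(=O)[C:9]#[N+:7][O-:8].CCOC(=O)[C:3]#[CH:1]>>CCOC(=O)[c:3]1[o:8][n:7][c:9](C(C)=O)[cH:1]1`, the bonds to be made are C9-C1 and O8-C3, and no pair of atoms loses its bond outright. As drawn, from left to right, this step is a 1,3-dipolar cycloaddition of a nitrile oxide to an alkyne.

What is the nitrile oxide here? It is `CC(=O)[C:9]#[N+:7][O-:8]`: C9 is triple-bonded to N7, which carries a formal positive charge, and O8 on N7 carries a formal negative charge. An acetyl group sits on C9, joined through its carbonyl carbon.

What is the alkyne? It is `[CH:1]#[C:3]C(=O)OCC`, with a triple bond between C1 and C3. C1 is the terminal carbon and bears one hydrogen. C3 bears the ethyl ester group, joined through the ester's carbonyl carbon.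

What stands on the product side? One molecule, `CCOC(=O)[c:3]1[cH:1][c:9](C(C)=O)[n:7][o:8]1`, with an isoxazole ring of five atoms: O8, N7, C9, C1 and C3. The ring carries the ester group at C3, beside the ring oxygen O8, and the acetyl group at C9, beside N7. C1 lies between those two carbons and keeps its hydrogen.

What becomes of the two triple bonds? C9-N7 and C1-C3 are triple on the reactant side, and on the product side each is a bond of the ring. The formal charges on N7 and O8 are gone.

A reaction energy here is the product side's energy less the reactant side's, taken between the separate, relaxed molecules of the two sides; throughout this class two molecules become one; everything here is at B3LYP-D3(BJ)/def2-SVP in the gas phase, the geometries and harmonic frequencies too. This step's reaction energy: -86.9 kcal/mol in electronic energy, -82.3 kcal/mol with zero-point energy; the correction is +4.6 kcal/mol. The correction is a change in zero-point energy, the energy that every vibration keeps even at absolute zero: one molecule made from two has more vibrations than the two had together. Across all classes, over 22,029 computed steps in which two molecules become one (none larger than 28 non-hydrogen atoms), the median of the corrections is +4.5 kcal/mol and four in five fall between +3.4 kcal/mol and +5.6 kcal/mol; for a similar step of a class not counted here: add 4.5 kcal/mol to its electronic reaction energy; margin 1.1 kcal/mol. That margin comes from the classes counted, most of them cycloadditions, and holds less often outside them. For the 231 steps counted in this class alone the correction has a median of +4.7 kcal/mol and spans +3.9 kcal/mol to +5.1 kcal/mol in four cases of five; the step told here stands inside that range. The class's rule gives a further step's reaction energy with zero-point energy as its electronic reaction energy plus 4.7 kcal/mol, give or take 0.8 kcal/mol, as far as that range reaches from the median; a margin here is on the correction alone, not on the reaction energy's own accuracy. On this step the coarser rule gives -82.4 kcal/mol against -82.3 kcal/mol computed: 0.1 kcal/mol apart, inside the coarser rule's margin of 1.1 kcal/mol. By the class's median, -86.9 kcal/mol plus 4.7 kcal/mol, the estimate for this step is -82.2 kcal/mol: a gap of 0.1 kcal/mol to the computed -82.3 kcal/mol, inside the class's margin of 0.8 kcal/mol; the two estimates are equally close.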